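`C[C:4](C(F)(F)F)=[CH2:9].N#Cc1cccc([C:3](=[O:8])[O:10][OH:6])c1`

Trust the drawing first and nothing beyond it. C4 carries a methyl group and a trifluoromethyl group, and its double-bond partner C9 is a methylene end. In the other molecule, C3 bears the carbonyl oxygen O8 and the oxygen O10. O10 is joined to O6, and O6 holds H6. C3 sits on a ring that also carries a cyano group. The step as drawn is `C[C:4](C(F)(F)F)=[CH2:9].N#Cc1cccc([C:3](=[O:8])[O:10][OH:6])c1>>C[C@:4]1(C(F)(F)F)[CH2:9][O:6]1.N#Cc1cccc([C:3]([OH:8])=[O:10])c1`.

As drawn, from left to right, this step is an epoxidation of an alkene by a peracid (the Prilezhaev reaction).

The drawing fixes the ledger of bonds. C9-O6, C4-O6 and H6-O8 form, while O6-H6 and O6-O10 break. C9-C4 drops to a single bond, C3-O8 drops to a single bond, and O10-C3 rises to a double bond.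

From the structures alone, what should happen? The forecaster reasoned that the trifluoromethyl group on C4 should pull density out of the double bond and raise the barrier. The cyano group was thought to lower the barrier somewhat, though only in part. The forecaster reasoned that a weak peroxide linkage should loosen first, so that O6-O10 would change before C9-O6. The forecaster judged that the transition state would be central, neither reactant-like nor product-like. The forecaster pictured the ring closing and O6-O10 finishing its break, with H6 hopping to O8 only then, so that a single transition state would carry two stages.

Each of those claims needs testing. Unless something else is named, barriers are counted from the complex of the two partners and given in electronic energy, in the gas phase, at B3LYP-D3(BJ)/def2-SVP. Throughout, the bond orders are of Wiberg's kind, in the IAO basis.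

Where is the top of the climb? The transition state lies at 43% of the stretch of the path in which the bonds change. How long are the bonds around O6 at that point? 43% into the stretch of the path in which the bonds change, the electronic energy at B3LYP-D3(BJ)/def2-SVP in the gas phase stands at 21.2 kcal/mol above the complex of the two partners; C9-O6 is 2.04 Å long (bond order 0.34), C4-O6 is 2.05 Å long (0.30), H6-O8 is 1.58 Å long (0.17), O6-H6 is 1.02 Å long (0.69), O6-O10 is 1.83 Å long (0.52). The blind forecast that the transition state would be central does not hold: early or late is judged here by the bond orders: on average the several forming and breaking bonds have come 29% of their way at the transition state (early under 40%, late over 60%), which makes it early; the place on the way, in per cent of the stretch, is a second measure.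

How high is that pass? A 29.3 kcal/mol barrier in electronic energy above the complex of the two partners at ωB97M-V/def2-TZVP//B3LYP-D3(BJ)/def2-SVP in the gas phase comes out of the calculation. Beside it stands a 21.2 kcal/mol barrier in electronic energy above the complex of the two partners at B3LYP-D3(BJ)/def2-SVP in the gas phase. The blind forecast of 19.0 kcal/mol for the barrier in electronic energy above the complex of the two partners at B3LYP-D3(BJ)/def2-SVP in the gas phase was 2.2 kcal/mol too low.

Do the two new bonds to O6 part ways, C9-O6 from C4-O6? Along the path C9-O6 and C4-O6 change together. And the two bonds at H6? Along the path H6-O8 and O6-H6 change together. Do those keep pace with C9-O6? Along the path H6-O8 lags behind C9-O6.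

At which point do O6-O10 and C9-O6 each pass the middle of their change? O6-O10 reaches half of its change at 46% of the stretch of the path in which the bonds change, and C9-O6 reaches half of its change at 54% of that stretch. The blind forecast that O6-O10 would change before C9-O6 along the path has the numbers leaning in its favour: they put O6-O10 ahead, though not by enough on every measure for a firm call.

Does the path divide anywhere? The forecast that the path would run in two stages does not hold: the path runs in one stage.

And where has H6 got to near the close of the stretch? 98% into the stretch of the path in which the bonds change, the electronic energy at B3LYP-D3(BJ)/def2-SVP in the gas phase stands at 26.9 kcal/mol below the complex of the two partners; C9-O6 is 1.56 Å long (bond order 0.88), C4-O6 is 1.60 Å long (0.83), H6-O8 is 1.01 Å long (0.70), O6-H6 is 1.59 Å long (0.16), O6-O10 is 2.28 Å long (0.03). From the point at 98% of that stretch the energy has 27.2 kcal/mol yet to fall to the minimum at the product end of the path. The calculation gives a -54.1 kcal/mol reaction energy in electronic energy between the minima at the two ends of the path at B3LYP-D3(BJ)/def2-SVP in the gas phase.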